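What sits on the reacting atoms can be read straight off the drawing: `c1ccc([C:5]#[N+:9][CH2-:3])cc1.C[N:4]=[CH2:8]>>C[N:4]1[CH2:3][N:9]=[C:5](c2ccccc2)[CH2:8]1`. As drawn, from left to right, this step is a 1,3-dipolar cycloaddition of a nitrile ylide to an imine.

Start with the ylide, `[CH2-:3][N+:9]#[C:5]c1ccccc1`. A phenyl group sits on C5, and C5 carries no other substituent. C5 is triply bonded to N9, which bears the formal positive charge. N9 is joined to C3, a methylene end with two hydrogens and the formal negative charge. Nothing else sits on N9 or C3, and the phenyl group is the one substituent on the whole three-atom stretch from C5 through N9 to C3.

The imine, `[CH2:8]=[N:4]C`, has a methyl group on N4. C8 is a methylene end with two hydrogens, doubly bonded to N4, and it carries no substituent beyond those hydrogens. Across the two molecules, then, the reacting atoms come in three kinds as drawn: C3 and C8 hold hydrogens alone, C5 holds the phenyl group, and N4 holds the methyl group.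

Now the bonds. Two bonds form. C5-C8 forms, joining the phenyl-bearing carbon of the ylide to the methylene carbon of the imine. C3-N4 forms, joining the methylene end of the ylide to the methyl-bearing nitrogen of the imine. C8-N4 drops to a single bond. C3-N9 is drawn as a single bond on both sides of the arrow.

The result is `C[N:4]1[CH2:3][N:9]=[C:5](c2ccccc2)[CH2:8]1`, and its new ring runs from N4 to C3, on to N9 and C5, then through C8 and back to N4. This product has one five-membered ring beside the phenyl ring, and it carries no formal charges. In it, N9 is doubly bonded to C5, which still holds the phenyl group. C3 now stands between two nitrogens, N4 and N9, while C8 stands between N4 and C5. The methyl group stays on N4. No hydrogen changes its carbon, and every atom of both molecules ends up in the product.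

At B3LYP-D3(BJ)/def2-SVP in the gas phase: electronic energies, counted from the complex of the two partners; a bond's progress is the share made of its change in Wiberg bond order between the path's two ends. This step's barrier is 9.1 kcal/mol and its reaction energy -58.1 kcal/mol. The saddle point has C5-C8 at 2.32 Å (bond order 0.29) and C3-N4 at 2.38 Å (bond order 0.23). 26%: so far, on the mean, the two forming bonds have come at the saddle point; over 31 steps of the class, computed alike, the median is 26%, and the middle eight tenths run from 25% to 27%: this step lies at that median. Up to a reaction energy of -57.1 kcal/mol, their median, these steps make up the more downhill half, with saddle points at a median of 26%; the other half at 27%: within a point of each other: in this class the two halves do not part; this step is of the more downhill half. Beside two other classes computed alike, from the most downhill on, each with its median reaction energy and the median of how far the bonds have come at its saddle points: this step's own class, 31 steps: -57.1 kcal/mol, 26%; 118 steps of the kind a six-electron ring closure of a dienylketene to a cyclohexa-2,4-dienone: -28.6 kcal/mol, 27%; 210 steps of the kind an electrocyclic ring opening of a cyclobutene: -9.5 kcal/mol, 45%. A next step of this step's class has one point to allow for around the class's median: eight of ten or more of its steps keep within that.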